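Note to self, groups read off the drawing: `Cl[C:9]([CH:5]=[CH2:3])=[CH2:1].O=C1C=C(Cl)C(=O)[CH:8]=[CH:2]1>>O=C1C=C(Cl)C(=O)[C@H:8]2[CH2:3][CH:5]=[C:9](Cl)[CH2:1][C@@H:2]12`. As drawn, from left to right, this step is a Diels-Alder reaction.

The left molecule is a chlorinated diene: a chain of four carbons, in the order C1, C9, C5, C3, with double bonds C9-C1 and C3-C5 joined through the single bond C5-C9. C1 and C3 are both methylene ends. C9 carries the chlorine and C5 carries one hydrogen.

The right molecule is a benzoquinone with one chlorine: a six-membered ring with two carbonyl groups across from each other and two ring double bonds. The reacting one is C8-C2, with one hydrogen on each carbon, and C8 and C2 each stand next to a carbonyl carbon. The chlorine sits on the other ring double bond, on the carbon joined to the carbonyl carbon that holds C8. The carbonyl carbon that holds C2 has a ring carbon with a hydrogen on its other side.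

Two bonds form, C3-C8 and C1-C2, so C1, the methylene end beside the chlorine-bearing C9, is joined to C2. C3-C5, C9-C1 and C8-C2 each drop to a single bond, and C5-C9 rises to a double bond. In the calculation the transition state is exo, with the six reacting atoms in a ring.

The product has a new six-membered ring fused to the quinone ring along C8-C2. C9 bears the chlorine on the new ring double bond and C5 its hydrogen, C1 and C3 are ring methylenes, and C2 and C8 each bear one hydrogen.

Counted from the separated molecules: electronic energies, gas phase, geometries from B3LYP-D3(BJ)/def2-SVP throughout. +0.6 kcal/mol: by so much this step's barrier moves from M06-2X/def2-TZVP, 15.4 kcal/mol, to ωB97M-V/def2-TZVP, 16.0 kcal/mol. In its class, 3,831 steps computed alike, the same change comes to +0.7 kcal/mol in the median and to between -0.2 kcal/mol and +1.2 kcal/mol in eight of ten: this step lies inside that span. Add the class's median to a barrier at M06-2X/def2-TZVP: in eight of ten or more of these steps the sum lay within 0.9 kcal/mol of the barrier at ωB97M-V/def2-TZVP; on a next step of the class allow for as much. For this step too the sum came within the allowance: 16.1 kcal/mol, 0.1 kcal/mol from its barrier at ωB97M-V/def2-TZVP.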